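`Br[C:1]#[N+:6][O-:4].CC(C)N(C)[C:9]#[N:8]`

Bromine sits on C1, the carbon of the nitrile oxide. C1 is joined by a triple bond to N6, which carries the formal positive charge and is bonded to O4, the atom with the formal negative charge. In the other molecule, C9 of the cyano group is bonded to an amine nitrogen that bears one methyl and one isopropyl group, and N8 is the terminal atom of that cyano group.

What does the reaction look like as drawn? It is `Br[C:1]#[N+:6][O-:4].CC(C)N(C)[C:9]#[N:8]>>CC(C)N(C)[c:9]1[o:4][n:6][c:1](Br)[n:8]1`.

The step drawn here, read from left to right, is a 1,3-dipolar cycloaddition of a nitrile oxide to a cyano group.

Which atoms of the two molecules meet? Two bonds form: C1-N8 joins the carbon of the nitrile oxide to the terminal nitrogen of the cyano group, and O4-C9 joins the oxygen of the nitrile oxide to the cyano carbon.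

What does the product contain? The drawn product is a five-membered ring of O4, N6, C1, N8 and C9, and it carries no formal charges. C1-N6 and N8-C9, both triple bonds in the reactants, are ring bonds there.

All barriers rest on electronic energies from B3LYP-D3(BJ)/def2-SVP; as its zero a barrier has the separated molecules; nothing was optimised in a solvent model: the gas-phase geometries are kept, and the energy in such a model is computed on them as they are.

This step has a barrier of 7.0 kcal/mol in the gas phase and one of 11.9 kcal/mol in a conductor-like polarizable continuum model of acetonitrile; the shift with the change of medium is +4.9 kcal/mol.

With 66 steps of this class counted, the median shift of the barrier is +3.7 kcal/mol; eight of ten lie between +2.7 kcal/mol and +5.1 kcal/mol; this step is one of the counted; it lies within that span.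

Where a further step of this class comes in, its barrier in the gas phase plus 3.7 kcal/mol stands for the one in the conductor-like model of acetonitrile; the margin that goes with the estimate is 1.4 kcal/mol, the farthest that the span runs from its median; the margin speaks of the shift alone and leaves open whether the continuum model is right.

This step's barrier by the rule is 7.0 kcal/mol plus 3.7 kcal/mol, which is 10.7 kcal/mol, and the calculation in the conductor-like model of acetonitrile has 11.9 kcal/mol; the gap, 1.2 kcal/mol, lies inside the margin; the barrier in the gas phase, left as it is, lies 4.9 kcal/mol from the value computed in the conductor-like model of acetonitrile.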